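`Fc1c(F)c(F)c([C:6]2=[CH:9][C:5](=[O:8])[C:4](=[O:1])[O:2]2)c(F)c1F`

As drawn, a pentafluorophenyl group sits on C6, a single hydrogen on C9, and a carbonyl oxygen on each of C4 and C5, in the reaction `Fc1c(F)c(F)c([C:6]2=[CH:9][C:5](=[O:8])[C:4](=[O:1])[O:2]2)c(F)c1F>>Fc1c(F)c(F)c([C:6]([CH:9]=[C:5]=[O:8])=[O:2])c(F)c1F.[C-:4]#[O+:1]`. As drawn, from left to right, this step is a loss of carbon monoxide from a furan-2,3-dione to an alpha-oxoketene.

The reactant, `[O:8]=[C:5]1[CH:9]=[C:6](c2c(F)c(F)c(F)c(F)c2F)[O:2][C:4]1=[O:1]`, holds a five-membered ring of four carbons and one oxygen. Within that ring, O2 links C4 to C6, C6 carries a double bond to C9, and C9 is joined to C5, which is bonded in turn to C4. The aryl ring outside it has six carbons, with fluorine on all five positions open to it. C4 has three neighbours, O1, O2 and C5, and both bonds that break end at this atom: the O2-C4 bond is lost, and the C4-C5 bond is lost.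

The product side holds two molecules. One is carbon monoxide, `[C-:4]#[O+:1]`, built from C4 and O1, with the C4-O1 bond drawn triple and a formal negative charge on carbon against a formal positive charge on oxygen. The other is the open chain `[O:8]=[C:5]=[CH:9][C:6](=[O:2])c1c(F)c(F)c(F)c(F)c1F`. No pair of atoms apart in the reactant is bonded on this side; what is new lies in bonds between atoms already joined. The O2-C6 bond rises to a double bond, the C9-C6 bond drops to a single bond, and the C5-C9 bond rises to a double bond. C6 is now a ketone carbon between the pentafluorophenyl group and C9, and C5 is the central carbon of the ketene unit, with double bonds to C9 and O8.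

Each reaction energy is taken between the separate, relaxed molecules of the two sides; the comparison is of electronic energies in the gas phase; both levels are run on one set of geometries, from B3LYP-D3(BJ)/def2-SVP. This step's reaction energy is 20.3 kcal/mol at B3LYP-D3(BJ)/def2-SVP and 11.8 kcal/mol at ωB97M-V/def2-TZVP, a shift of -8.5 kcal/mol. In this class, with 350 steps counted, the same change of level shifts the reaction energy by -8.0 kcal/mol in the median, by -8.7 kcal/mol to -6.3 kcal/mol in eight of ten; among those counted, this step lies inside that span. On a further step of the class, take 8.0 kcal/mol off the value at B3LYP-D3(BJ)/def2-SVP, and the result estimates its reaction energy at ωB97M-V/def2-TZVP, usually to within 1.7 kcal/mol, as far as that span reaches from the median; the margin tells how well the one level can stand in for the other in this class, not how accurate either is. On this step: 20.3 kcal/mol less 8.0 kcal/mol gives 12.3 kcal/mol, where ωB97M-V/def2-TZVP gives 11.8 kcal/mol, 0.5 kcal/mol away, inside the margin.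

How often such an estimate holds was counted on some computed cases of the class; for further cases it may hold less often.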